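In `c1coc([C@H:2]([F:5])[CH2:3][SiH3:6])n1>>[F:5][SiH3:6].c1coc([CH:2]=[CH2:3])n1`, what does it take to form Si6-F5 and to break Si6-C3 and C2-F5? The step drawn here, read from left to right, is a four-centre beta-elimination of a 2-substituted ethylsilane. The reactant `[F:5][C@H:2]([CH2:3][SiH3:6])c1ncco1` is built on a two-carbon chain. C2 is a stereocentre: it carries F5, one hydrogen and an oxazole ring, attached through the ring carbon between oxygen and nitrogen. C3 is a methylene group that carries the silyl group, whose Si6 holds three hydrogens. F5 and Si6 stand on neighbouring carbons. Across the step, F5 passes from C2 to Si6, and Si6 parts from C3. The products are fluorosilane `[F:5][SiH3:6]`, where Si6 bears F5 and its three hydrogens, and the vinyl oxazole `[CH2:3]=[CH:2]c1ncco1`, where C3-C2 rises to a double bond, with C2 bearing the ring and C3 forming the end methylene. Geometries from B3LYP-D3(BJ)/def2-SVP; on them electronic energies in the gas phase, barriers from the reactant at its lowest located minimum. This step's barrier reads 34.2 kcal/mol at M06-2X/def2-TZVP and 30.8 kcal/mol at ωB97M-V/def2-TZVP, a move by -3.4 kcal/mol. That move has a median of -0.7 kcal/mol in its class (114 steps computed alike) and runs from -3.0 kcal/mol to +0.3 kcal/mol in eight of ten: this step lies under the lower end of that span. Here the allowance outweighs the class's median move, -0.7 kcal/mol; take the barrier at M06-2X/def2-TZVP of a next step computed alike and add the median of its class; the barrier at ωB97M-V/def2-TZVP should lie within 2.3 kcal/mol of that: in the class itself that held for eight of ten or more of the steps. With nothing added this step's barriers at M06-2X/def2-TZVP and at ωB97M-V/def2-TZVP lie 3.4 kcal/mol apart; the class's median added gives a sum of 33.5 kcal/mol, 2.7 kcal/mol away: outside the allowance. The 114 steps counted do not include this step.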